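`c1ccc([N+:7](=[CH2:4])[O-:3])cc1.Cl[C:9]#[CH:8]`

The ring to keep in mind sits at the saddle point: five reacting atoms, C4, N7, O3, C9 and C8, in the step `c1ccc([N+:7](=[CH2:4])[O-:3])cc1.Cl[C:9]#[CH:8]>>Cl[C:9]1=[CH:8][CH2:4][N:7](c2ccccc2)[O:3]1`. The step drawn here, read from left to right, is a 1,3-dipolar cycloaddition of a nitrone to an alkyne.

Reading the left side: in `[CH2:4]=[N+:7]([O-:3])c1ccccc1`, C4 is a methylene end double-bonded to N7, and N7 carries the phenyl ring and O3, with a formal plus charge on N7 and a formal minus charge on O3. In `[CH:8]#[C:9]Cl`, C9 bears the chlorine, C8 bears the hydrogen, and a triple bond joins them. Reading across to `Cl[C:9]1=[CH:8][CH2:4][N:7](c2ccccc2)[O:3]1`: two bonds form, C4-C8 and O3-C9. C4-N7 drops to a single bond. C8-C9 ends as the double bond of the ring, with the chlorine still on C9, now next to O3. The formal charges are gone on the right.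

Note to self on the geometries: the saddle point and the minima on both sides were optimised at B3LYP-D3(BJ)/def2-SVP, and every other level here is a single point on those structures. Two questions for this one saddle point. How high is the barrier at each level? And how far is each of those values from the value at the geometry's own level?

Convention for these notes: unless something else is named, an energy here is an electronic energy at B3LYP-D3(BJ)/def2-SVP in the gas phase and a barrier is counted from the separated molecules. The starting value is a barrier of 5.0 kcal/mol above the separated molecules, in electronic energy at B3LYP-D3(BJ)/def2-SVP in the gas phase. The single points begin with a barrier of 6.7 kcal/mol above the separated molecules, in electronic energy at M06-2X/6-31G(d)//B3LYP-D3(BJ)/def2-SVP in the gas phase. Next comes a barrier of 7.0 kcal/mol above the separated molecules, in electronic energy at PBE0-D3(BJ)/def2-TZVP//B3LYP-D3(BJ)/def2-SVP in the gas phase. The last three levels share a name and differ in basis set. The first of them brings a barrier of 8.0 kcal/mol above the separated molecules, in electronic energy at ωB97X-D/def2-SVP//B3LYP-D3(BJ)/def2-SVP in the gas phase. The second brings a barrier of 10.0 kcal/mol above the separated molecules, in electronic energy at ωB97X-D/6-311+G(d,p)//B3LYP-D3(BJ)/def2-SVP in the gas phase. The third brings a barrier of 11.6 kcal/mol above the separated molecules, in electronic energy at ωB97X-D/def2-TZVP//B3LYP-D3(BJ)/def2-SVP in the gas phase.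

Now the other end of the step, with the levels in the same order. Going from the two reactants to the ring product, the calculation has a -58.6 kcal/mol reaction energy between the separate, relaxed molecules of the two sides, in electronic energy at B3LYP-D3(BJ)/def2-SVP in the gas phase. The single points start with a -64.2 kcal/mol reaction energy between the separate, relaxed molecules of the two sides, in electronic energy at M06-2X/6-31G(d)//B3LYP-D3(BJ)/def2-SVP in the gas phase. Next on the page goes a -60.9 kcal/mol reaction energy between the separate, relaxed molecules of the two sides, in electronic energy at PBE0-D3(BJ)/def2-TZVP//B3LYP-D3(BJ)/def2-SVP in the gas phase. For the last three levels I note a -63.6 kcal/mol reaction energy between the separate, relaxed molecules of the two sides, in electronic energy at ωB97X-D/def2-SVP//B3LYP-D3(BJ)/def2-SVP in the gas phase. Then comes a -58.0 kcal/mol reaction energy between the separate, relaxed molecules of the two sides, in electronic energy at ωB97X-D/6-311+G(d,p)//B3LYP-D3(BJ)/def2-SVP in the gas phase. The final entry is a -56.9 kcal/mol reaction energy between the separate, relaxed molecules of the two sides, in electronic energy at ωB97X-D/def2-TZVP//B3LYP-D3(BJ)/def2-SVP in the gas phase.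

Back to the barrier, for the second question, again in the same order. Going from B3LYP-D3(BJ)/def2-SVP to M06-2X/6-31G(d)//B3LYP-D3(BJ)/def2-SVP, in electronic energy in the gas phase, raises the barrier, counted from the separated molecules, by 1.7 kcal/mol. Next, going from B3LYP-D3(BJ)/def2-SVP to PBE0-D3(BJ)/def2-TZVP//B3LYP-D3(BJ)/def2-SVP, in electronic energy in the gas phase, raises the barrier, counted from the separated molecules, by 2.0 kcal/mol. For the three levels that differ in basis set, going from B3LYP-D3(BJ)/def2-SVP to ωB97X-D/def2-SVP//B3LYP-D3(BJ)/def2-SVP, in electronic energy in the gas phase, raises the barrier, counted from the separated molecules, by 3.0 kcal/mol. Then, going from B3LYP-D3(BJ)/def2-SVP to ωB97X-D/6-311+G(d,p)//B3LYP-D3(BJ)/def2-SVP, in electronic energy in the gas phase, raises the barrier, counted from the separated molecules, by 5.0 kcal/mol. And for the final entry, going from B3LYP-D3(BJ)/def2-SVP to ωB97X-D/def2-TZVP//B3LYP-D3(BJ)/def2-SVP, in electronic energy in the gas phase, raises the barrier, counted from the separated molecules, by 6.6 kcal/mol.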